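Bonds to make in `CC(=O)[C:8](C)=[N+:1]=[N-:2].c1coc([C:7]#[CH:5])c1>>CC(=O)[C@:8]1(C)[N:1]=[N:2][CH:5]=[C:7]1c1ccco1`: C8-C7 and N2-C5. No bond is drawn as breaking outright, but C8-N1 drops to a single bond, and the triple bond C7-C5 is drawn as a double bond in the ring on the right.

The step drawn here, read from left to right, is a 1,3-dipolar cycloaddition of a diazo compound to an alkyne.

Reading the left side: in `CC(=O)[C:8](C)=[N+:1]=[N-:2]`, C8 is the diazo carbon, carrying a methyl group and an acetyl group. It is bonded to N1, which is bonded to the terminal N2. N1 carries the formal plus charge and N2 the formal minus charge; the drawn product has neither. In `[CH:5]#[C:7]c1ccco1`, C7 bears the furan ring and C5 is the terminal carbon with its hydrogen. Joining C8 to C7 and N2 to C5 links the two partners at both ends, so a ring of five atoms closes: C8, N1, N2, C5, C7. In `CC(=O)[C@:8]1(C)[N:1]=[N:2][CH:5]=[C:7]1c1ccco1`, C8 is a ring carbon holding both the methyl and the acetyl group. The furan ring and the acetyl group are drawn alike on both sides.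

Bookkeeping for these notes: unless something else is named, barriers are counted from the complex of the two partners and given in electronic energy, in the gas phase, at B3LYP-D3(BJ)/def2-SVP. Same for the bonds: by bond order is meant the Wiberg bond order in the IAO basis.

Look at the atom pairs C8 and C7, N2 and C5, near the reactant end. 1% into the stretch of the path in which the bonds change, the electronic energy at B3LYP-D3(BJ)/def2-SVP in the gas phase stands at 12.6 kcal/mol above the complex of the two partners; C8-C7 is 2.70 Å long (bond order 0.05), N2-C5 is 2.49 Å long (0.07).

How high is the climb? It comes out as a 21.4 kcal/mol barrier above the complex of the two partners, in electronic energy at B3LYP-D3(BJ)/def2-SVP in the gas phase. Right beside it stands a 23.4 kcal/mol barrier above the complex of the two partners, in electronic energy at ωB97M-V/def2-TZVP//B3LYP-D3(BJ)/def2-SVP in the gas phase.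

Where does the transition state lie? The transition state comes at 35% of the stretch of the path in which the bonds change.

How far have the bond changes come there? Judged by how far the bond changes have come at the transition state, 28% on average (under 40% early, over 60% late), the transition state is early; the per cent of the stretch says where it lies on the way, which is another measure.

The path has a single stage.

At the transition state the reacting atoms form a ring of five atoms, and the shape is s-trans: the oxygen of the carbonyl group on C8 lies on the side of its bond to C8 away from the double bond C8-N1.

Then look again at C8-C7 and N2-C5. 97% into the stretch of the path in which the bonds change, the electronic energy at B3LYP-D3(BJ)/def2-SVP in the gas phase stands at 28.1 kcal/mol below the complex of the two partners; C8-C7 is 1.66 Å long (bond order 0.91), N2-C5 is 1.47 Å long (1.09).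

The path goes on beyond the point at 97% of that stretch: the energy there is still 12.5 kcal/mol above the minimum at the product end of the path. The step as a whole has a -40.6 kcal/mol reaction energy between the minima at the two ends of the path, in electronic energy at B3LYP-D3(BJ)/def2-SVP in the gas phase.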